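Can you take me along this reaction, `c1ccc([N+:8](=[CH2:4])[O-:7])cc1.C[C:2](C(F)(F)F)=[CH2:9]>>C[C@:2]1(C(F)(F)F)[CH2:4][N:8](c2ccccc2)[O:7][CH2:9]1`, from the two partners to the ring?

Gladly, and we begin with the bonds. Two bonds have to be made: C4-C2 is a new bond, and O7-C9 is a new bond. C4-N8 drops to a single bond and C2-C9 drops to a single bond, so each of those two pairs of atoms stays joined.

As drawn, from left to right, this step is a 1,3-dipolar cycloaddition of a nitrone to an alkene.

Now let us read the two molecules slowly. In the nitrone, N8 carries the phenyl ring, O7 and C4. N8 is drawn with a positive charge, O7 is drawn with a negative charge, and a double bond joins N8 to C4. So the chain C4, N8, O7 takes up a new bond at each of its two ends. In the alkene, C2 bears the methyl group and the trifluoromethyl group, and C9 is the methylene end, joined to C2 by the double bond.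

Then look at the drawn product. Its ring runs C2, C4, N8, O7, C9 and back to C2, which makes five atoms. N8 keeps the phenyl ring and stays joined to O7, and neither of these two atoms carries a charge in the ring as drawn. C2 keeps its methyl and trifluoromethyl groups and now has four carbon neighbours. Nothing leaves: every atom of the two molecules is found in the product.

Before we walk the path, a note on conventions. Energies are given in electronic energy at B3LYP-D3(BJ)/def2-SVP in the gas phase and a barrier is counted from the complex of the two partners, unless something else is named. The bond orders are of Wiberg's kind, in the IAO basis and the charges are IAO charges. The path has a single stage.

Where do C4 and O7 stand relative to C2 and C9 near the start of the stretch?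

The point at 1% of the stretch of the path in which the bonds change has an electronic energy at B3LYP-D3(BJ)/def2-SVP in the gas phase of 3.3 kcal/mol above the complex of the two partners, with 2.84 Å for C4-C2 (bond order 0.04), 2.59 Å for O7-C9 (0.06).

Where does the transition state lie?

The transition state is reached at 52% of the stretch of the path in which the bonds change.

How far have the bond changes come there?

Judged by how far the bond changes have come at the transition state, 36% on average (under 40% early, over 60% late), the transition state is early; the per cent of the stretch says where it lies on the way, which is another measure.

How high is that transition state?

The calculation gives a barrier of 11.0 kcal/mol at B3LYP-D3(BJ)/def2-SVP in the gas phase, in electronic energy, above the complex of the two partners. Beside it stands a barrier of 14.7 kcal/mol at ωB97M-V/def2-TZVP//B3LYP-D3(BJ)/def2-SVP in the gas phase, in electronic energy, above the complex of the two partners.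

And where do C4-C2 and O7-C9 stand on the other side of the transition state?

The point at 97% of the stretch of the path in which the bonds change has an electronic energy at B3LYP-D3(BJ)/def2-SVP in the gas phase of 18.0 kcal/mol below the complex of the two partners, with 1.67 Å for C4-C2 (bond order 0.89), 1.58 Å for O7-C9 (0.88). The point at 97% of that stretch is not the path's end: its energy stands 10.1 kcal/mol above the minimum at the product end of the path. The step has a reaction energy of -28.1 kcal/mol at B3LYP-D3(BJ)/def2-SVP in the gas phase, in electronic energy, between the minima at the two ends of the path.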